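What stands on the reacting atoms of `[Cl:3][C:4][Cl:5].FC(F)(F)OC[C:7]#[CH:1]>>FC(F)(F)OC[C:7]1=[CH:1][C@:4]1([Cl:3])[Cl:5]`? C4 carries two chlorine atoms, Cl3 and Cl5, and has no other neighbour on the left side. C1 is the end carbon of the alkyne and bears one hydrogen. C7, the inner alkyne carbon, bears a methylene group, and that methylene is tied through an oxygen atom to a trifluoromethyl group.

The step drawn here, read from left to right, is an addition of a singlet carbene to an alkyne (a cyclopropene forms).

What are the molecules on each side? On the left stand two separate molecules: dichlorocarbene and the alkyne, whose three-carbon chain ends in the trifluoromethyl ether. On the right stands one molecule, which holds every atom of the two.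

Which bonds are new? C4-C1 and C4-C7 are the two new bonds, each drawn single. C4 then has four neighbours: C1, C7, Cl3 and Cl5.

What ring results? The product has a three-membered ring. Its members are C1, C7 and C4.

What is drawn differently between C1 and C7? The C1-C7 link is triple on the left and double on the right.

Which bonds are gone? The drawing has no bond that breaks, and no atom leaves.

Each reaction energy is taken between the separate, relaxed molecules of the two sides; both levels are run on one set of geometries, from B3LYP-D3(BJ)/def2-SVP; electronic energies in the gas phase are used throughout.

For this step the calculation gives a reaction energy of -70.1 kcal/mol at M06-2X/def2-TZVP and of -67.3 kcal/mol at ωB97M-V/def2-TZVP; the shift is +2.8 kcal/mol.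

Among the 239 steps counted for this class, the median shift is +2.7 kcal/mol and eight of ten fall between +1.9 kcal/mol and +3.4 kcal/mol; this step, one of those counted, lies inside that span.

Given a further step of the class, the class's rule gives that step's reaction energy at ωB97M-V/def2-TZVP as the one at M06-2X/def2-TZVP plus 2.7 kcal/mol, allowing 0.8 kcal/mol, as far as that span reaches from the median; it is the shift's spread that the margin measures: how near either level comes to the true value is another matter.

On this step: -70.1 kcal/mol plus 2.7 kcal/mol gives -67.4 kcal/mol, against -67.3 kcal/mol at ωB97M-V/def2-TZVP; the difference, 0.1 kcal/mol, is inside the margin.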